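Notes to self on this step, beginning at the reactant end of the path, with every bond as drawn on the left: `[CH2:5]=[NH+:6][CH2-:9].CCO[C:7]#[CH:8]>>CCO[C:7]1=[CH:8][CH2:5][NH:6][CH2:9]1`

The step drawn here, read from left to right, is a 1,3-dipolar cycloaddition of an azomethine ylide to an alkyne.

Left side, the ylide `[CH2:5]=[NH+:6][CH2-:9]`: a chain of three atoms with N6 in the middle. C5 is double-bonded to N6, N6 carries the positive charge and one hydrogen, and C9 carries the negative charge. C5 and C9 each hold two hydrogens. Then the alkyne `[CH:8]#[C:7]OCC`: C7 and C8 share a triple bond, C7 bears the ethoxy group, and C8 bears the one hydrogen.

Right side, `CCO[C:7]1=[CH:8][CH2:5][NH:6][CH2:9]1`: a five-membered ring running C7, C8, C5, N6, C9 and back to C7, with the ethoxy group on C7. Careful with the mapping here. Two bonds form: C5-C8 joins a methylene end of the ylide to the hydrogen-bearing alkyne carbon, and C9-C7 joins the other methylene end to the ethoxy-bearing carbon. C5-N6 drops to a single bond. C8-C7, triple on the left, is drawn double on the right. The drawing on the right has no formal charges. Every hydrogen stays on its atom, so the whole change lies in the bonds among these five ring atoms.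

Conventions for everything below: unless something else is named, barriers are counted from the complex of the two partners and given in electronic energy, in the gas phase, at B3LYP-D3(BJ)/def2-SVP; bond orders are Wiberg bond orders in the IAO basis.

Where does the transition state lie? The transition state comes at 21% of the stretch of the path in which the bonds change.

For the pairs C5 with C8 and C9 with C7, 21% of the way along the stretch of the path in which the bonds change, the electronic energy at B3LYP-D3(BJ)/def2-SVP in the gas phase lies 2.5 kcal/mol above the complex of the two partners; C5-C8 measures 2.71 Å (bond order 0.16), C9-C7 measures 2.44 Å (0.18).

How high is the barrier? The climb comes out as a barrier of 2.5 kcal/mol above the complex of the two partners, in electronic energy at B3LYP-D3(BJ)/def2-SVP in the gas phase, and beside it stands a barrier of 3.2 kcal/mol above the complex of the two partners, in electronic energy at ωB97M-V/def2-TZVP//B3LYP-D3(BJ)/def2-SVP in the gas phase.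

How far have the two forming bonds come at the transition state, going by bond order? The two forming bonds have made 15% of their change in bond order at the transition state, on average: by that measure (under 40% early, over 60% late) it is early; where it lies on the way, in per cent of the stretch, is another measure.

Along the path the bonds change in one stage.

Back to C5-C8 and C9-C7: 99% of the way along the stretch of the path in which the bonds change, the electronic energy at B3LYP-D3(BJ)/def2-SVP in the gas phase lies 72.7 kcal/mol below the complex of the two partners; C5-C8 measures 1.71 Å (bond order 0.94), C9-C7 measures 1.55 Å (0.96).

The point at 99% of that stretch is not the path's end: its energy stands 15.9 kcal/mol above the minimum at the product end of the path.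

The calculation gives a -88.6 kcal/mol reaction energy between the minima at the two ends of the path, in electronic energy at B3LYP-D3(BJ)/def2-SVP in the gas phase.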